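Which groups sit on or next to the reacting atoms? One molecule carries a hydroxyl group and a methyl group on the carbon at one end of its chain, and a nitrogen with a single hydrogen at the other end. The other molecule is methanol, with its hydroxyl group on the reacting carbon. The reaction as drawn is `[H]/[N:1]=[CH:9]/[CH:6]=[C:4](/C)O.O[CH3:7]>>C[C:4](O)(/[CH:6]=[CH:9]\[NH2:1])[CH2:7]O`. In this step a carbon-carbon bond forms, a hydrogen-nitrogen bond forms, a carbon-hydrogen bond breaks, a carbon-carbon single bond becomes a double bond, a carbon-carbon double bond becomes a single bond and a carbon-nitrogen double bond becomes a single bond; the steps of its class, steps that start from two molecules, taken from a public data set and computed anew, all share this pattern of bonds between the same elements. Of a structure only the changing bonds, and which of them have an atom in common, decide on membership; 9 non-hydrogen atoms is the largest member's size.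

How are the atoms of the chain joined? C4 is the enol carbon, doubly bonded to C6. C6 and C9 each bear one hydrogen and are joined by a single bond. C9 is doubly bonded to N1, the imine nitrogen.

Which bonds change in methanol and in the chain? C7 is the carbon of methanol, and H7 is one of its three hydrogens. C7-H7 breaks, N1-H7 forms and C4-C7 forms. Along the chain, N1-C9 drops to a single bond, C6-C9 rises to a double bond and C4-C6 drops to a single bond. At the saddle point the reacting atoms form a ring of six atoms.

What is new in the product? C4 now has four single bonds and bears the methyl group, the hydroxyl group, C6 and the new hydroxymethyl carbon C7. N1 has become an amino group with two hydrogens, on the new double bond between C6 and C9.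

Electronic energies in the gas phase, barriers from the separated molecules; both levels on geometries from B3LYP-D3(BJ)/def2-SVP. At B3LYP/def2-SVP this step's barrier is 58.4 kcal/mol, at B3LYP-D3(BJ)/def2-SVP 52.5 kcal/mol: a move by -5.9 kcal/mol. For that change the class's median is -6.1 kcal/mol over 51 steps computed alike; eight of ten lie between -7.5 kcal/mol and -5.0 kcal/mol; this step lies inside that span. What to allow for on a next step of this class computed alike: 1.4 kcal/mol around the barrier at B3LYP/def2-SVP with the class's median added, as in eight of ten or more of these steps. With nothing added this step's barriers at B3LYP/def2-SVP and at B3LYP-D3(BJ)/def2-SVP lie 5.9 kcal/mol apart; with the median added the sum reads 52.3 kcal/mol and misses by 0.2 kcal/mol: within the allowance. The 51 steps counted include this step.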